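`C[C:4]1=[CH:7][C:6]1(C)[C:8](C)(N)[NH2:3]`

Student: Which bonds change in this step, and how far is its barrier corrected?

Tutor: C7-H3 has to be made, H3-N3 and C6-C8 have to be broken, and all three belong to this reaction: `C[C:4]1=[CH:7][C:6]1(C)[C:8](C)(N)[NH2:3]>>[H]/[N:3]=[C:8](/C)N.C[C:4]1=[C:6](C)[CH2:7]1`. A carbon-hydrogen bond forms, a carbon-carbon bond breaks, a hydrogen-nitrogen bond breaks, a carbon-carbon single bond becomes a double bond, a carbon-nitrogen single bond becomes a double bond and a carbon-carbon double bond becomes a single bond: this step and the other members of its class, steps that start from one molecule, taken from two public data sets and computed anew, share this pattern of bonds. In the steps of one class the same bonds change and the same ones share an atom; the members have at most 10 non-hydrogen atoms.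

The reactant is a cyclopropene, a three-membered ring of C4, C6 and C7 with its double bond between C4 and C7. C4 bears a methyl group and C7 bears one hydrogen. C6 is the saturated ring carbon: it bears a methyl group and the side chain through C8. C8 has four single bonds, to C6, to a methyl group, to an amino group and to N3, the nitrogen of a second amino group, and H3 is one of the two hydrogens on N3. H3 leaves N3 and ends on C7. C6-C8 breaks, and this parts the side chain from the ring. C8-N3 rises to a double bond. C4-C6 rises to a double bond, and C7-C4 drops to a single bond. Two molecules result. One is an amidine, in which C8 bears a methyl group, an amino group and the new double bond to N3, and N3 bears one hydrogen. The other is a new cyclopropene with its double bond between C4 and C6, each bearing a methyl group, and with C7 as a methylene carbon, H3 among its two hydrogens.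

In this class one molecule passes through the saddle point; level, geometries and harmonic frequencies: B3LYP-D3(BJ)/def2-SVP; an ideal gas, 298.15 K, 1 atm; barriers count from the minimum at the reactant end of the path. From electronic to Gibbs free energy a barrier adds three changes: zero-point energy, thermal enthalpy, and entropy times minus the temperature. This step has an electronic barrier of 45.5 kcal/mol; in free energy it stands at 41.0 kcal/mol: a correction of -4.5 kcal/mol. One molecule keeps its translation and nearly all its rotation: the entropy term alone comes to -0.1 kcal/mol. In the 44 steps counted for this class the median correction is -4.2 kcal/mol, four in five from -5.0 kcal/mol to -2.7 kcal/mol; this step's correction lies inside that range. A margin of 1.5 kcal/mol around the electronic barrier less 4.2 kcal/mol took in at least four in five of these steps: keep it for a further step. Here: 41.3 kcal/mol with the median correction, 41.0 kcal/mol by the calculation: 0.3 kcal/mol apart, inside the margin. With the geometries unchanged, a better level, ωB97M-V/def2-TZVP, gives this step an electronic barrier of 53.6 kcal/mol.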